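The reactant `[O:7]=[C:10]1[O:2][C:6](C2OCCO2)=[C:5](F)[C:9]1=[O:4]` is a five-membered ring. In it, C10 carries O7 as a carbonyl group and is bonded to the ring oxygen O2 and to C9, and C9 carries O4 as a second carbonyl group. C5 bears the fluorine, C6 bears a dioxolanyl group, and a double bond joins C5 to C6, with C6 also bonded to O2. Read as drawn, the step is `F[C:5]1=[C:6](C2OCCO2)[O:2][C:10](=[O:7])[C:9]1=[O:4]>>[O+:7]#[C-:10].F[C:5]([C:6](C1OCCO1)=[O:2])=[C:9]=[O:4]`.

The step drawn here, read from left to right, is a loss of carbon monoxide from a furan-2,3-dione to an alpha-oxoketene.

Two bonds break, O2-C10 and C10-C9, and both belong to C10. O2-C6 rises to a double bond, C9-C5 rises to a double bond, O7-C10 rises to a triple bond and C5-C6 drops to a single bond.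

One would expect C10-C9 to be weak, because two adjacent carbonyl dipoles should repel. O2-C10 should gain strength from the lone pairs of O2 donating into the carbonyl group. The forecaster concluded that C10-C9 would lengthen first and that O2-C10 would let go only afterwards. It reasoned that this sequence would make a path of two stages. The forecaster reasoned that the step would be near thermoneutral, so the transition state should lie near the middle of the path. The forecaster judged, probably mistakenly, that carbon monoxide would be a poor leaving fragment (this small, stable molecule is usually a good one), and it inferred a barrier from that premise.

Unless the sentence names something else, read every energy as electronic energy at B3LYP-D3(BJ)/def2-SVP in the gas phase and every barrier as measured from the minimum at the reactant end of the path. The bond orders are of Wiberg's kind, in the IAO basis.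

Attention goes to the two bonds at C10: 2% into the stretch of the path in which the bonds change, the electronic energy at B3LYP-D3(BJ)/def2-SVP in the gas phase stands at 5.9 kcal/mol above the minimum at the reactant end of the path; O2-C10 is 1.48 Å long (bond order 0.87), C10-C9 is 1.61 Å long (0.83).

Do O2-C10 and C10-C9 change together or one after the other? The blind forecast that C10-C9 would change before O2-C10 along the path does not hold: along the path O2-C10 changes before C10-C9. O2-C10 has made half of its change by 23% of the stretch of the path in which the bonds change, and C10-C9 has made half of its change by 44% of that stretch.

Where does the transition state lie? The transition state is reached at 57% of that stretch. At the transition state, O2-C10 is further along than C10-C9. The blind forecast that the transition state would be central does not hold: judged by how far the bond changes have come at the transition state, 76% on average (under 40% early, over 60% late), the transition state is late; the per cent of the stretch says where it lies on the way, which is another measure.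

How high is the barrier? The calculation gives a barrier of 30.4 kcal/mol in electronic energy above the minimum at the reactant end of the path at ωB97M-V/def2-TZVP//B3LYP-D3(BJ)/def2-SVP in the gas phase. Beside it stands a barrier of 30.6 kcal/mol in electronic energy above the minimum at the reactant end of the path at B3LYP-D3(BJ)/def2-SVP in the gas phase. The blind forecast of 32.0 kcal/mol for the barrier in electronic energy above the minimum at the reactant end of the path at B3LYP-D3(BJ)/def2-SVP in the gas phase came out 1.4 kcal/mol too high, which counts as a hit.

As for the shape of the path, the blind forecast that the path would run in two stages holds: the path runs in two stages through a single transition state, with no minimum between them.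

O2-C10 and C10-C9 are the bonds to watch again: 75% into the stretch of the path in which the bonds change, the electronic energy at B3LYP-D3(BJ)/def2-SVP in the gas phase stands at 29.9 kcal/mol above the minimum at the reactant end of the path; O2-C10 is 2.36 Å long (bond order 0.10), C10-C9 is 2.44 Å long (0.13). The path goes on beyond the point at 75% of that stretch: the energy there is still 6.0 kcal/mol above the minimum at the product end of the path. The step has a reaction energy of 23.9 kcal/mol in electronic energy between the minima at the two ends of the path at B3LYP-D3(BJ)/def2-SVP in the gas phase. In electronic energy at this level, the step is more uphill than the forecaster's guess of near thermoneutral.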